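`CC(=O)[N-:4]/[N+:3](C)=[N:9]/C.CC[C:8]#[CH:2]`

Start with the bonds, class: N9-C8 and N4-C2 have to be made, and you can see both in `CC(=O)[N-:4]/[N+:3](C)=[N:9]/C.CC[C:8]#[CH:2]>>CC[C:8]1=[CH:2][N:4](C(C)=O)[N:3](C)[N:9]1C`. What else changes in the drawing? N9-N3 drops to a single bond. C8-C2 is a triple bond on the left of the arrow and a double bond on the right. N3 is bonded to N4 and N9 on both sides.

Now read the two partners. In `C/[N:9]=[N+:3](\C)[N-:4]C(C)=O` you have a chain of three nitrogens. N3 in the middle holds a methyl group and a formal positive charge. N4 holds the acetyl group and a formal negative charge. N9 holds the other methyl group and is doubly bonded to N3. In `[CH:2]#[C:8]CC` the triple bond stands at the end of the chain: C2 holds the terminal hydrogen and C8 holds the ethyl group. And what do you get? The product `CC[C:8]1=[CH:2][N:4](C(C)=O)[N:3](C)[N:9]1C` is a ring of five atoms. Go round it and you meet C8, C2, N4, N3 and N9, with the acetyl group on N4, a methyl group on each of N3 and N9, and the ethyl group on C8. C2 keeps its hydrogen.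

As drawn, from left to right, this step is a 1,3-dipolar cycloaddition of an azimine to an alkyne.

So far everything has come from the drawing, and from here on you need the calculation. Energies are given in electronic energy at B3LYP-D3(BJ)/def2-SVP in the gas phase, unless something else is named, and a barrier is counted from the complex of the two partners. Bond orders are Wiberg bond orders in the IAO basis.

Where does the transition state lie? The transition state lies at 42% of the stretch of the path in which the bonds change. What do N9-C8 and N4-C2 look like at that point? At 42% of the stretch of the path in which the bonds change the electronic energy at B3LYP-D3(BJ)/def2-SVP in the gas phase is 17.3 kcal/mol above the complex of the two partners, with N9-C8 at 2.17 Å (bond order 0.33), N4-C2 at 2.16 Å (0.31). The calculation gives a barrier in electronic energy above the complex of the two partners at B3LYP-D3(BJ)/def2-SVP in the gas phase that comes to 17.3 kcal/mol. Beside it stands a barrier in electronic energy above the complex of the two partners at ωB97M-V/def2-TZVP//B3LYP-D3(BJ)/def2-SVP in the gas phase that comes to 20.3 kcal/mol.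

How far have the bonds come by then? Judged by how far the bond changes have come at the transition state, 30% on average (under 40% early, over 60% late), the transition state is early; the per cent of the stretch says where it lies on the way, which is another measure. Which of the two new bonds has come further? At the transition state, N4-C2 and N9-C8 are about equally far along. And do N9-C8 and N4-C2 change together or one after the other? Along the path N4-C2 and N9-C8 change together.

Stay with N9-C8 and N4-C2 and move on along the path: at 76% of the stretch of the path in which the bonds change the electronic energy at B3LYP-D3(BJ)/def2-SVP in the gas phase is 4.1 kcal/mol below the complex of the two partners, with N9-C8 at 1.75 Å (bond order 0.82), N4-C2 at 1.75 Å (0.78). At 76% of that stretch the path is not yet at its end: the energy there lies 43.6 kcal/mol above the minimum at the product end of the path. The calculation finds a -47.7 kcal/mol reaction energy in electronic energy between the minima at the two ends of the path at B3LYP-D3(BJ)/def2-SVP in the gas phase.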